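Drawn as `C/[C:2](=[C:5](\N)[C:7]#N)[NH2:6]>>C[C:2]#[C:5]N.N#[C:7][NH2:6]`, the reactant carries a methyl group and the amino nitrogen N6 on C2, and a second amino group and the cyano carbon C7 on C5. Sorted by what happens to the bonds, this step stands with steps that start from one molecule, from a public data set, recomputed at one level, in which likewise a carbon-nitrogen bond forms, a carbon-carbon bond breaks, a carbon-nitrogen bond breaks and a carbon-carbon double bond becomes a triple bond. The sorting looks at the changing bonds and at which of them share an atom, at nothing beyond in the molecule; the members hold up to 10 non-hydrogen atoms. The reactant is an alkene whose double bond joins C2 and C5, and each of these two carbons bears one amino group. The drawn geometry of that double bond places N6 and C7 on the same side, with the methyl group and the amino group of C5 on the other. C7 is attached to C5 by a single bond and to its unlabelled nitrogen by a triple bond. N6 is bonded to C2 and to its two hydrogens. The reacting atoms are N6, C2, C5 and C7, three carbons and one nitrogen, and at the saddle point these four form a ring. N6-C7 forms; C5-C7 breaks and C2-N6 breaks; C5-C2 rises to a triple bond. One product is an alkyne, with the methyl group on C2 and the amino group on C5 at the two ends of the new triple bond. The other is cyanamide, in which C7, triple-bonded to its nitrogen, now bears N6 as an amino group. Measured from the minimum at the reactant end of the path, the two barriers share one level, B3LYP-D3(BJ)/def2-SVP in the gas phase, which also gave geometries and harmonic frequencies; in this class one molecule passes through the saddle point. The zero-point energy is the vibrational energy left at absolute zero; the saddle point's share less the starting point's is added to the electronic barrier. The electronic barrier of this step, 84.3 kcal/mol, becomes 82.1 kcal/mol with zero-point energy: the correction amounts to -2.2 kcal/mol. 50 of this class's steps give a median correction of -2.8 kcal/mol; their middle four fifths span -3.8 kcal/mol to -2.2 kcal/mol; the step told here lies at the upper end of that range. On a further step of the class take 2.8 kcal/mol off the electronic barrier and keep a margin of 1.0 kcal/mol: that held in at least four of five counted steps. What the median correction gives here, 81.5 kcal/mol, misses the computed 82.1 kcal/mol by 0.6 kcal/mol: inside the margin.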